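The bonds at stake in `CC[C:6]1=[CH:3][CH2:7][N:1]=[N:5][C@@H:2]1c1ccccc1>>CC/[C:6]([CH:3]=[CH2:7])=[CH:2]/c1ccccc1.[N:1]#[N:5]` are C7-N1 and C2-N5, which have to break, and C7-C3 and C6-C2, which have to become double bonds. As drawn, from left to right, this step is a retro-Diels-Alder loss of dinitrogen from a 3,6-dihydropyridazine to a diene. The reactant `CC[C:6]1=[CH:3][CH2:7][N:1]=[N:5][C@@H:2]1c1ccccc1` is a six-membered ring running through C6, C3, C7, N1, N5 and C2. The ring's two double bonds lie between N1 and N5 and between C3 and C6. C7 is a methylene carbon, with two hydrogens, joined to N1. C2 carries one hydrogen and the phenyl group, is joined to N5, and is a stereocentre as drawn. C6 carries the ethyl group, and C3 carries one hydrogen. The product side holds two separate molecules. One is dinitrogen, `[N:1]#[N:5]`, where N5-N1 stands as a triple bond. The other is the diene `[CH2:7]=[CH:3]/[C:6](=[CH:2]\c1ccccc1)CC`, an open chain of four carbons from C7 through C3 and C6 to C2. C7 is its methylene end. C3-C6 drops to a single bond. C2 is now a doubly bonded carbon and no longer a stereocentre, and the phenyl group and the ethyl group stand on opposite sides of the double bond to C6, as drawn. Both levels are run on one set of geometries, from B3LYP-D3(BJ)/def2-SVP; all energies are electronic energies in the gas phase; reaction energies are differences between the separate, relaxed molecules of the two sides. This step's reaction energy is -37.8 kcal/mol at M06-2X/def2-TZVP and -36.0 kcal/mol at ωB97M-V/def2-TZVP: a shift of +1.8 kcal/mol. Among the 345 steps counted for this class, the shift has its median at +1.1 kcal/mol; +0.6 kcal/mol to +1.8 kcal/mol holds eight of ten; this step is among those counted and lies at the upper end of that span. As to a further step of the class, add 1.1 kcal/mol to the value at M06-2X/def2-TZVP, and the result estimates its reaction energy at ωB97M-V/def2-TZVP, allowing 0.7 kcal/mol (how far the span above reaches from its median); that margin is on the change of level alone. Worked on this step, -37.8 kcal/mol plus 1.1 kcal/mol makes -36.7 kcal/mol; the value computed at ωB97M-V/def2-TZVP is -36.0 kcal/mol; the difference, 0.7 kcal/mol, is inside the margin.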